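`[H]/[N:2]=[CH:5]\[C:4](C)(C)[C:8](C)=O`

Notes to self on the acyl imine `[H]/N=[CH:5]\[C:4](C)(C)[C:8](C)=O`. What the drawing shows: the imine carbon C5 carries one hydrogen, H5, and is double-bonded to the nitrogen, which has a hydrogen of its own. Next to C5 sits C4, a quaternary carbon with two methyl groups. The fourth substituent on C4 is an acetyl group, attached through its carbonyl carbon C8. In the numbering of the second path the imine nitrogen is N2.

The fork. Path 1 is `[H]/N=[CH:5]\[C:4](C)(C)[C:8](C)=O>>C[C:4](C)=[C:5]=N.C[CH:8]=O`. H5 moves across: C5-H5 breaks, C8-H5 forms, C4-C8 breaks. Two molecules come out, `CC(C)=C=N` and `CC=O`. Path 2 is `[H]/[N:2]=[CH:5]\[C:4](C)(C)[C:8](C)=O>>C[C:8](=O)[NH:2][CH:5]=[C:4](C)C`. Here the acetyl group moves as a whole: C8-C4 breaks and N2-C8 forms. C4-C5 rises to a double bond and N2-C5 drops to a single bond, giving the single product `CC(=O)NC=C(C)C`. In each path the reacting atoms form a ring of four atoms at the transition state. The link between the quaternary carbon and the carbonyl carbon is given up on either route; what differs is the atom that travels and where it lands.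

What one would expect from the structures alone, before any number. The forecaster reasoned that a hydrogen crossing a four-membered arrangement would be poorly aligned and would bridge badly. It reasoned that the cumulated product of path 1 should give little thermodynamic pull. For path 2 the forecaster pictured the nitrogen lone pair adding to the carbonyl carbon while the old carbon-carbon bond loosened, which should be a better-stabilised arrangement than a bridging hydrogen. The forecaster thought the amide bond and the conjugated alkene of the product would pull that barrier down. The forecaster expected that path 2 would have the lower barrier, by a clear margin.

Convention for the energies: what follows is electronic energy at ωB97M-V/def2-TZVP on geometries from B3LYP-D3(BJ)/def2-SVP in the gas phase wherever nothing else is named, with each barrier counted from the minimum at the reactant end of the path. On the ranking, the blind forecast that path 2 would have the lower barrier holds: the barrier in electronic energy above the minimum at the reactant end of the path at ωB97M-V/def2-TZVP//B3LYP-D3(BJ)/def2-SVP in the gas phase on path 1, 85.6 kcal/mol, is higher than that on path 2, 63.9 kcal/mol. As for the size of the separation, the blind forecast of 20.0 kcal/mol for the gap by which path 2 would lie below the other, both barriers taken in electronic energy above the minimum at the reactant end of the path at ωB97M-V/def2-TZVP//B3LYP-D3(BJ)/def2-SVP in the gas phase, came out 1.7 kcal/mol too small, which counts as a hit.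

Stated directly, the barrier in electronic energy above the minimum at the reactant end of the path at ωB97M-V/def2-TZVP//B3LYP-D3(BJ)/def2-SVP in the gas phase of path 2 lies 21.7 kcal/mol below that of path 1. For the two ends of each path, the reaction energy in electronic energy between the minima at the two ends of the path at ωB97M-V/def2-TZVP//B3LYP-D3(BJ)/def2-SVP in the gas phase on path 1, 27.2 kcal/mol, is higher than that on path 2, -13.8 kcal/mol.

Now the transition states themselves. A word on definitions: the bond orders are of Wiberg's kind, in the IAO basis and the charges are IAO charges, at B3LYP-D3(BJ)/def2-SVP. Where they lie along the path: the transition state is central in both paths.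

Path 1, the two bonds that involve H5: C5-H5 has made 80% of its change in bond order at the transition state of path 1, and C8-H5 has made 71% of its change in bond order. The carbon-carbon bond of the same ring: C4-C8 has made 25% of its change in bond order. Set side by side, at the transition state of path 1, C4-C8 is less advanced than C5-H5, and C8-H5 is further along than C4-C8 at the transition state of path 1. The ring atoms there are H5 with a charge of 0.02 e at the transition state of path 1, C5 with a charge of 0.30 e and C8 with a charge of 0.24 e.

Path 2, the bond being given up: C8-C4 has made 76% of its change in bond order at the transition state of path 2. The new bond to nitrogen: N2-C8 has made 25% of its change in bond order. In the calculation, at the transition state of path 2, N2-C8 is less advanced than C8-C4. The charges to remember for this saddle point are C8 with a charge of 0.43 e at the transition state of path 2 and N2 with a charge of -0.52 e.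

A check at the level of the geometries. Path 1 has an 80.4 kcal/mol barrier in electronic energy above the minimum at the reactant end of the path at B3LYP-D3(BJ)/def2-SVP in the gas phase on path 1. Path 2 has a 59.3 kcal/mol barrier in electronic energy above the minimum at the reactant end of the path at B3LYP-D3(BJ)/def2-SVP in the gas phase on path 2.

Bottom line for the fork: path 2 is favoured over path 1, of the paths computed.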